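How high is the barrier to turning this molecule about its central bond? Begin with the drawing. `N#Cc1c2ccc[cH:4][c:10]2[c:3](-[n:8]2[c:6]3[cH:7]cncc3n[c:9]2[S:1]CCC(=O)O)[cH:2]c1` The source of both energies and geometries is OrbMol v2, which is a neural network potential. The moving part is the bond N8-C3, which joins the ring nitrogen N8 of the five-membered ring to carbon C3 of the naphthalene. The chain on S1 ends in a carboxylic acid, and a cyano group sits on the ring that holds C3. No bond forms or breaks: this is a biaryl-type turn through the plane. Next to the axis, C10 belongs to a fused ring, C2 bears a hydrogen, C9 bears a sulfur substituent and C6 belongs to a fused ring. In the flat form C9 lines up with C2, and C6 with C10.

A forecaster looked at this drawing and saw a blocking group on both flanks of the five-membered ring and on one flank of the naphthalene at the moving bond. The forecaster reasoned that two contacts developed together in this passage, with the large sulfur S1 pressing on the ordinary ortho hydrogen H2 while H7 ran almost head-on into the peri hydrogen H4. That seemed the less bad of the two passages, as the bulky sulfur stayed out of the peri region, yet it was still a double clash. The five-membered ring looked like a help, for its exterior angles splayed both groups away from the naphthalene, and the forecaster judged that this put the barrier below that of a comparable six-membered biaryl. Stretching of the bond, bending of the rings and opening of the angles at N8 and C3 seemed likely to soften the peak further, though sulfur against hydrogen plus hydrogen against peri hydrogen still looked costly. At the start the forecaster saw no conjugation worth keeping, as the nitrogen lone pair belonged to the aromatic system, and so pictured the rings nearly perpendicular, with a small tilt from weak contacts of the side chain.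

Now to the calculation. Energies are gas-phase electronic energy, measured from the first minimum. The answer to the question is a climb of 29.3 kcal/mol to the saddle point. One initial conformer stands behind the barrier. The guess for the barrier, 20.0 kcal/mol, turned out 9.3 kcal/mol too low. In the starting form the angle between the two ring planes is about 70°, at the top of the barrier 19°, in the final form about 75°. On the twist at the start the forecaster said 80°, which is about 10° too wide. At the top of the barrier the torsion angle C9-N8-C3-C10 comes to 163°. Where C9 passes C2, S1···H2 closes to 2.32 Å at the top of the barrier, and where C6 passes C10, H7···H4 closes to 1.77 Å at the top of the barrier. N8-C3 stands at 1.43 Å at the top of the barrier, against 1.42 Å in the starting form and 1.42 Å in the final form, and the angle C6-N8-C3 moves from 127° through 135° at the top of the barrier to 127°. The potential was built to copy ωB97M-V with def2-TZVPD. End minus start comes to 0.1 kcal/mol, and the two count as level. Only this passage was computed, not the one that brings C9 past C10.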